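Two bonds have to be made in `Clc1ccc([N:6]=[N+:7]=[N-:5])cc1.COC(=O)C[C:2]#[CH:3]>>COC(=O)C[c:2]1[n:6](-c2ccc(Cl)cc2)[n:7][n:5][cH:3]1`: N6-C2 and N5-C3. Neither molecule has a bond that must be broken outright. N6 is the azide nitrogen that carries the chlorophenyl group, N5 is the terminal nitrogen of the same chain, and N7 stands between them. C2 is the inner carbon of the alkyne, bearing the methylene group that leads to the methyl ester, and C3 is the terminal carbon with its hydrogen. Once N6 is bonded to C2 and N5 to C3, the drawn product contains a five-membered ring of C2, N6, N7, N5 and C3, so the chlorophenyl group on N6 and the ester side chain on C2 stand on neighbouring ring atoms. C2-C3, a triple bond in the alkyne, becomes a ring bond in the product.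

The step drawn here, read from left to right, is a 1,3-dipolar cycloaddition of an azide to an alkyne.

The drawing gives no energies. How high does the saddle point between these two sides lie, what energy separates the sides, and how far do those numbers differ from level to level? The saddle point and the minima on both sides were optimised at B3LYP-D3(BJ)/def2-SVP, and every other level in this discussion is a single point on those structures. The level is B3LYP-D3(BJ)/def2-SVP in the gas phase, the energies are given in electronic energy and a barrier is counted from the separated molecules, unless something else is named. The calculation finds a barrier of 10.1 kcal/mol at B3LYP-D3(BJ)/def2-SVP in the gas phase, in electronic energy, above the separated molecules. For the complete step, the optimised structures yield a reaction energy of -73.5 kcal/mol at B3LYP-D3(BJ)/def2-SVP in the gas phase, in electronic energy, between the separate, relaxed molecules of the two sides.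

Which of the levels is right lies outside what these numbers can show, and the discussion stays with this one saddle point. Two further levels remain. The first is B3LYP/def2-SVP. For the saddle point, this single point delivers a barrier of 21.0 kcal/mol at B3LYP/def2-SVP//B3LYP-D3(BJ)/def2-SVP in the gas phase, in electronic energy, above the separated molecules. For the complete step, it delivers a reaction energy of -65.7 kcal/mol at B3LYP/def2-SVP//B3LYP-D3(BJ)/def2-SVP in the gas phase, in electronic energy, between the separate, relaxed molecules of the two sides. With B3LYP-D3(BJ)/def2-SVP as the reference, B3LYP/def2-SVP//B3LYP-D3(BJ)/def2-SVP gives a barrier, counted from the separated molecules, that is 10.9 kcal/mol higher, in electronic energy in the gas phase.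

The second is PBE0-D3(BJ)/def2-SVP. Its single point on the saddle structure comes to a barrier of 10.7 kcal/mol at PBE0-D3(BJ)/def2-SVP//B3LYP-D3(BJ)/def2-SVP in the gas phase, in electronic energy, above the separated molecules. The complete step now stands at a reaction energy of -82.2 kcal/mol at PBE0-D3(BJ)/def2-SVP//B3LYP-D3(BJ)/def2-SVP in the gas phase, in electronic energy, between the separate, relaxed molecules of the two sides. With B3LYP-D3(BJ)/def2-SVP as the reference, PBE0-D3(BJ)/def2-SVP//B3LYP-D3(BJ)/def2-SVP moves the barrier, counted from the separated molecules, by no more than 0.6 kcal/mol, in electronic energy in the gas phase: the two values count as about the same.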